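Look at the two molecules as drawn before you think about any energy. The alkene `[CH2:9]=[CH:2]C` has a methyl group on C2, and C2 also carries the hydrogen H2. Its neighbour C9 is the methylene end and holds H9. The other molecule, `N=[C:5]=[NH:1]`, has a central carbon C5 with a nitrogen on either side, and N1 is one of those nitrogens, bearing one hydrogen of its own.

What has to happen? Read it off `C[CH:2]=[CH2:9].N=[C:5]=[NH:1]>>C[C:2]#[CH:9].[H]/N=[CH:5]/[NH2:1]`. Two hydrogens leave the alkene: C2-H2 breaks and C9-H9 breaks. Each hydrogen finds a new home: C5-H2 forms and N1-H9 forms. The alkene has then become the alkyne `[CH:9]#[C:2]C`, in which C2-C9 rises to a triple bond, while the partner has become `[H]/N=[CH:5]/[NH2:1]`, in which N1-C5 drops to a single bond. Count the reacting atoms at the saddle point, C2, H2, C5, N1, H9 and C9, and you have a ring of six atoms.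

Where do the structures come from? The saddle point and the minima on both sides were optimised at B3LYP-D3(BJ)/def2-SVP, and every other level is a single point on those structures. Two things are open. How high is the climb to this saddle point? And how does that number differ when the level is changed while the structures are kept?

You need a convention before any energy: barriers are counted from the separated molecules; unless something else is named they are given in electronic energy, in the gas phase, at B3LYP-D3(BJ)/def2-SVP.

Take the shifts one level at a time, beginning with the level whose name stands nearest to the geometry's own. In the calculation, set against B3LYP-D3(BJ)/def2-SVP, B3LYP/def2-SVP//B3LYP-D3(BJ)/def2-SVP raises the barrier, counted from the separated molecules, by 3.7 kcal/mol, both in electronic energy in the gas phase. What of the next level, with another name and another basis set? Here, set against B3LYP-D3(BJ)/def2-SVP, M06-2X/def2-TZVP//B3LYP-D3(BJ)/def2-SVP raises the barrier, counted from the separated molecules, by 8.0 kcal/mol, both in electronic energy in the gas phase. For the remaining level, set against B3LYP-D3(BJ)/def2-SVP, ωB97M-V/def2-TZVP//B3LYP-D3(BJ)/def2-SVP raises the barrier, counted from the separated molecules, by 8.9 kcal/mol, both in electronic energy in the gas phase.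

Now you can look at the barriers themselves, in the same order of levels: keeping the structures of the saddle point and of the minima on both sides as B3LYP-D3(BJ)/def2-SVP gave them, the barrier in electronic energy above the separated molecules in the gas phase is 61.8 kcal/mol at B3LYP-D3(BJ)/def2-SVP, 65.5 kcal/mol at B3LYP/def2-SVP, 69.8 kcal/mol at M06-2X/def2-TZVP and 70.7 kcal/mol at ωB97M-V/def2-TZVP.

And where do the products lie relative to the starting molecules? At the geometry's own level the calculation finds a reaction energy of 19.4 kcal/mol in electronic energy between the separate, relaxed molecules of the two sides at B3LYP-D3(BJ)/def2-SVP in the gas phase. The next level yields a reaction energy of 19.1 kcal/mol in electronic energy between the separate, relaxed molecules of the two sides at B3LYP/def2-SVP//B3LYP-D3(BJ)/def2-SVP in the gas phase. Then comes a reaction energy of 15.7 kcal/mol in electronic energy between the separate, relaxed molecules of the two sides at M06-2X/def2-TZVP//B3LYP-D3(BJ)/def2-SVP in the gas phase. The computed value that closes the series is a reaction energy of 16.3 kcal/mol in electronic energy between the separate, relaxed molecules of the two sides at ωB97M-V/def2-TZVP//B3LYP-D3(BJ)/def2-SVP in the gas phase.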